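`CC/[CH:5]=[N+:9](/C)[O-:8].FC(F)(F)[C:6]#[CH:3]>>CC[C@@H:5]1[N:9](C)[O:8][CH:3]=[C:6]1C(F)(F)F`

`C/[N+:9]([O-:8])=[CH:5]/C#N.FC(F)(F)[C:6]#[CH:3]>>C[N:9]1[O:8][CH:3]=[C:6](C(F)(F)F)[C@@H:5]1C#N`

The two reactions drawn here belong to one class: read from left to right, each is a 1,3-dipolar cycloaddition of a nitrone to an alkyne.

The ethyl member and the cyano member share the alkyne, a terminal one whose C6 carries a trifluoromethyl group and whose C3 carries a hydrogen. They also share the framework of the nitrone: C5, which carries one hydrogen, is double-bonded to N9; N9 carries a methyl group and a formal positive charge; and O8, bound to N9, carries a formal negative charge. In both reactions two bonds form, C5-C6 and O8-C3, and none is drawn as breaking. C5-N9 drops to a single bond, and C6-C3 passes from a triple to a double bond. The one group that is changed is the substituent on C5: an ethyl group in the ethyl member, a cyano group in the cyano member. This group stands directly on a reacting atom, the carbon that gains the new bond to C6. Each product is a neutral five-membered ring running through N9, O8, C3, C6 and C5, and its C5 is a stereocentre bearing the ethyl or cyano group.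

Two barriers that lie 1.0 kcal/mol or less apart count as too close to call; all barriers here are electronic energies in the gas phase; the zero of both barriers is the separated molecules; the energies at both levels rest on the geometries optimised at B3LYP-D3(BJ)/def2-SVP. For the ethyl member the barrier at B3LYP/def2-SVP is 9.4 kcal/mol, for the cyano member it is 13.2 kcal/mol; the gap is 3.8 kcal/mol, and the lower barrier is the ethyl member's. At B3LYP-D3(BJ)/def2-SVP the barrier is 2.3 kcal/mol for the ethyl member and 6.1 kcal/mol for the cyano member; the gap is 3.8 kcal/mol, and the lower barrier is the ethyl member's. From B3LYP/def2-SVP to B3LYP-D3(BJ)/def2-SVP the ethyl member's barrier moves by -7.1 kcal/mol and the cyano member's by -7.1 kcal/mol: taken as the cyano member's barrier less the ethyl member's, the gap is +3.8 kcal/mol before the change and after, no move to the tenth. Over 266 counted pairs, made of 274 reactions of this class, a barrier's move has a median size of 7.4 kcal/mol, a gap's move one of 0.6 kcal/mol, and eight of ten gaps move by no more than 1.1 kcal/mol; where the gap is called at B3LYP/def2-SVP, in 181 pairs, the order holds at B3LYP-D3(BJ)/def2-SVP in 157, turns in 2 and is too close to call in 22; this pair is among those counted. For a further pair of this class, what the gap is at B3LYP/def2-SVP serves as the estimate at B3LYP-D3(BJ)/def2-SVP, and 1.1 kcal/mol is what eight of ten keep within; a barrier by itself moves by 7.4 kcal/mol in the median, at least twice as far as a gap (0.6 kcal/mol); what is counted is how the change of level carries through a pair, not the error of either level. This pair's gap moves by 0.0 kcal/mol, within the 1.1 kcal/mol that eight of ten keep; the ethyl member has the lower barrier at B3LYP/def2-SVP and at B3LYP-D3(BJ)/def2-SVP alike: the order holds.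

How often such an estimate holds was counted on some computed cases of the class; for further cases it may hold less often.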